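As drawn in `C[Si](C)(C)C[c:9]1[n:4][s:7][c:3](=O)[o:2]1>>C[Si](C)(C)C[C:9]#[N+:4][S-:7].O=[C:3]=[O:2]`, C9 carries a methylene group, and that methylene carbon carries a trimethylsilyl group. C3 carries a carbonyl oxygen, and N4 and S7 bear no substituent. The reactant is a neutral five-membered ring: C9 is joined to N4 and to O2, N4 to S7, and both S7 and O2 to C3. The ring holds three heteroatoms, oxygen, nitrogen and sulfur, and each of its two carbons, C9 and C3, lies between two of them. The reaction opens this ring at two bonds in the same step: C9-O2 breaks, and S7-C3 breaks. The one molecule becomes two. In one of them, C3 bears two doubly bonded oxygens, O2 and the former carbonyl oxygen. The other is an open chain in which C9 bears a triple bond to N4, N4 carries a formal positive charge, and S7, at the end of the chain, carries a formal negative charge.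

We have computed 30 reactions of this reaction's class ourselves and counted them into a card (a summary in numbers, counted over reactions of one class); as drawn, each of them is a loss of carbon dioxide from a 1,3,4-oxathiazol-2-one to a nitrile sulfide; without exception they start from a 1,3,4-oxathiazol-2-one with an aryl, hetaryl, alkyl or substituted alkyl group at position 5. Energies are electronic energies at ωB97M-V/def2-TZVP//B3LYP-D3(BJ)/def2-SVP in the gas phase; a barrier counts from the minimum at the reactant end of the path. The card's barriers have a median of 42.1 kcal/mol; eight of ten lie between 38.6 kcal/mol and 43.3 kcal/mol. The card's test on itself: each member is left out in turn and given the median of the others; the mean absolute error is 1.7 kcal/mol, and 70% of the estimates lie within two kcal/mol. Made without this reaction, the estimate is 42.1 kcal/mol. The calculation on this reaction itself puts the barrier at 35.8 kcal/mol. Of the card's barriers eight in ten fill a range, and this one lies under its lower end. The estimate came out 6.3 kcal/mol too high, a miss larger than the card's mean error of 1.7 kcal/mol. At the saddle point, C9-O2 measures 2.01 Å to 2.05 Å in eight of ten of the card's reactions, 2.04 Å by the card's estimate and 2.06 Å in the calculation; S7-C3 measures 2.18 Å to 2.25 Å in eight of ten of the card's reactions, 2.21 Å by the card's estimate and 2.18 Å in the calculation.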